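What exactly changes between the two sides of this step, atom by atom?

Let us start from the drawing: `C[N-:6][N+:5]#[C:7]c1ccc(F)cc1.CO[C:4]#[CH:1]>>CO[c:4]1[n:6](C)[n:5][c:7](-c2ccc(F)cc2)[cH:1]1`.

As drawn, from left to right, this step is a 1,3-dipolar cycloaddition of a nitrile imine to an alkyne.

The left side holds two molecules. One is `C[N-:6][N+:5]#[C:7]c1ccc(F)cc1`, a chain of three atoms, N6, N5 and C7, with a methyl group on N6 and a para-fluorophenyl group on C7. N6 bears the negative formal charge and N5 the positive one, and N5 is joined to C7 by a triple bond. The other molecule is the alkyne `CO[C:4]#[CH:1]`, whose triple bond C1-C4 has a methoxy group on C4 and a hydrogen on C1.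

The right side holds one molecule, `CO[c:4]1[n:6](C)[n:5][c:7](-c2ccc(F)cc2)[cH:1]1`, a pyrazole whose ring is made of the five atoms N6, N5, C7, C1 and C4. The chain gives the ring three atoms and the alkyne gives it two. Two bonds form. C7-C1 is a new bond, joining the carbon end of the chain to the alkyne carbon that carries the hydrogen. N6-C4 is a new bond, joining the methyl-bearing nitrogen to the carbon that carries the methoxy group. No bond is gone from the drawing. C7-N5 and C1-C4, drawn triple on the left, are drawn as ring bonds on the right. Neither N5 nor N6 bears a formal charge on the right.

Energies, geometries and harmonic frequencies alike come from B3LYP-D3(BJ)/def2-SVP, gas phase; a reaction energy here is the product side's energy less the reactant side's, taken between the separate, relaxed molecules of the two sides; throughout this class two molecules become one; free energies are for ideal gases at 298.15 K, each species at 1 atm. This step has an electronic reaction energy of -120.8 kcal/mol; in free energy it stands at -100.3 kcal/mol: a correction of +20.5 kcal/mol. Two molecules end as one, so free motion has turned into vibration: the entropy term alone comes to +16.1 kcal/mol; the remaining +4.4 kcal/mol of the correction comes from zero-point energy and thermal enthalpy. Over 22,021 computed steps of every class in which two molecules become one (up to 28 non-hydrogen atoms), the corrections have their median at +18.1 kcal/mol; +16.1 kcal/mol to +19.7 kcal/mol holds four in five; so a step of no known class is estimated by its electronic reaction energy plus 18.1 kcal/mol, with 2.0 kcal/mol as the margin. The margin is too narrow for some kinds of joining, though, whose correction is only about 15 kcal/mol. In this class by itself 384 steps are counted: a median correction of +20.0 kcal/mol, with four in five from +18.5 kcal/mol to +21.5 kcal/mol; the step told here stands inside that range. With the class known, add 20.0 kcal/mol to a further step's electronic reaction energy to get the one in free energy, with a margin of 1.5 kcal/mol, as far as that range reaches from the median; such a margin covers the correction alone and says nothing of how accurate either reaction energy is. For this step the coarser estimate is -102.7 kcal/mol, the computed value -100.3 kcal/mol: 2.4 kcal/mol away, outside the coarser rule's margin of 2.0 kcal/mol. With the class's median instead, -120.8 kcal/mol plus 20.0 kcal/mol makes -100.8 kcal/mol, 0.5 kcal/mol away from the computed -100.3 kcal/mol, inside the class's margin of 1.5 kcal/mol; here the class's rule comes nearer.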